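The ketone `C[C:4](=[O:8])[CH:3](C)[N:7](C)O` carries a methyl group on its carbonyl carbon C4, whose oxygen is O8. The neighbouring carbon C3 bears one hydrogen, a methyl group and the nitrogen N7, and N7 in turn holds a methyl group and a hydroxyl group. The second reactant is water, `[OH2:6]`, with oxygen O6 and the hydrogen H6. In the product `C[CH:3]([OH:6])[C:4](C)([OH:8])[N:7](C)O` the nitrogen sits on C4 and a hydroxyl group sits on C3. Reading the two sides against each other, C4-N7 forms and C3-N7 breaks, so the nitrogen moves from one carbon to its neighbour. C3-O6 forms at the vacated carbon. The water is split in the same step: O6-H6 breaks and O8-H6 forms, while C4-O8 drops to a single bond. At the transition state the reacting atoms form a ring of six atoms.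

From the structures one would expect a costly step. The forecaster reasoned that nothing catalyses the shift and that the substituents on nitrogen should not help it to bridge onto an uncharged carbonyl carbon. It reasoned that water should be a poor nucleophile here and that passing its hydrogen across a small ring should add to the cost. For the hydrogen itself, the forecaster argued that a direct hand-over from one oxygen to the other should change the breaking and the forming bond in step. The forecaster thought that the skeletal shift and the water attack would come first, and it expected the hydrogen relay to finish only once O6 had committed to C3. The forecaster concluded that the transition state would be central and that the path as a whole would run in two stages.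

Two conventions are needed for following the path: by bond order is meant the Wiberg bond order in the IAO basis, and the level is B3LYP-D3(BJ)/def2-SVP in the gas phase and the energies are given in electronic energy, unless something else is named; a barrier is counted from the complex of the two partners. The place to look at in the middle of the stretch is the nitrogen, which is bonded to two carbons there, and beside it the water, which stands off C3: at 50% of the stretch of the path in which the bonds change the electronic energy at B3LYP-D3(BJ)/def2-SVP in the gas phase is 42.6 kcal/mol above the complex of the two partners, with C4-N7 at 1.59 Å (bond order 0.68), O8-H6 at 1.72 Å (0.12), C3-O6 at 2.48 Å (0.04), O6-H6 at 0.99 Å (0.76), C3-N7 at 1.70 Å (0.73). Regarding the two bonds of the nitrogen, along the path C3-N7 lags behind C4-N7. Where is each of them half changed? C4-N7 is half changed at 31% of the stretch of the path in which the bonds change, and C3-N7 is half changed at 64% of that stretch. The hydrogen comes next, and along the path O6-H6 lags behind C3-N7. On the hand-over of H6 between the two oxygens, the blind forecast that the two bonds would change together along the path holds: along the path O8-H6 and O6-H6 change together.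

How high is the top of the path, and where does it lie? The transition state comes at 71% of the stretch of the path in which the bonds change. The climb to it comes out as a 52.6 kcal/mol barrier in electronic energy above the complex of the two partners at B3LYP-D3(BJ)/def2-SVP in the gas phase. A single-point energy on the same geometry yields a 55.7 kcal/mol barrier in electronic energy above the complex of the two partners at ωB97M-V/def2-TZVP//B3LYP-D3(BJ)/def2-SVP in the gas phase. As to the height, the blind forecast of 55.0 kcal/mol for the barrier in electronic energy above the complex of the two partners at B3LYP-D3(BJ)/def2-SVP in the gas phase came out 2.4 kcal/mol too high. The blind forecast that the transition state would be central holds: judged by how far the bond changes have come, the transition state is central.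

What remains is the product end, where the nitrogen belongs to C4 alone and the water has been divided between C3 and O8: at 100% of the stretch of the path in which the bonds change the electronic energy at B3LYP-D3(BJ)/def2-SVP in the gas phase is 11.4 kcal/mol above the complex of the two partners, with C4-N7 at 1.47 Å (bond order 0.96), O8-H6 at 0.98 Å (0.75), C3-O6 at 1.51 Å (0.90), O6-H6 at 1.68 Å (0.12), C3-N7 at 2.35 Å (0.03). For the course of the path as a whole, the blind forecast that the path would run in two stages does not hold: along the path the bonds change in one stage.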